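Let us put the step on the board and read it from left to right: `Br[C:9]([CH:4]=[CH2:3])=[CH2:6].FC(F)(F)c1cccc(C[CH:5]=[O:7])c1>>FC(F)(F)c1cccc(C[C@H:5]2[CH2:6][C:9](Br)=[CH:4][CH2:3][O:7]2)c1`. The forecaster reasoned that the two new bonds would be unequal, because one of the two molecules brings a carbon-oxygen double bond.

The step drawn here, read from left to right, is a hetero-Diels-Alder reaction of a diene with a heterodienophile. Partner A is `[CH2:3]=[CH:4][C:9](=[CH2:6])Br`, which bears C3, C4, C6 and C9, and partner B is `[O:7]=[CH:5]Cc1cccc(C(F)(F)F)c1`, which bears C5 and O7. Let us walk along the chain of partner A with a marker. C9 carries the bromine and stands between C6 and C4, with a double bond to C6, and C4 has a double bond to C3, the end of the chain. On partner B, C5 is the aldehyde carbon with its double bond to O7, and one methylene group joins C5 to the aryl ring that bears the trifluoromethyl group. Now we join the ends. C6-C5 forms and C3-O7 forms, and the drawn product is a ring of six atoms: O7, C5, C6, C9, C4 and C3. In that drawing C6-C9, C4-C3 and C5-O7 are each a single bond, and C9-C4 rises to a double bond, with the bromine still on C9.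

Let us return to the forecaster's line of thought. The forecaster reasoned that C5 would be the electrophilic end of the aldehyde. It reasoned that a halogen on C9 would make C6 the more reactive terminus. C6-C5 should therefore lead and should be the shorter forming bond at the transition state. C3-O7 should lag and should stay noticeably longer. The forecaster judged that this step would be intrinsically harder than an all-carbon one, since the carbonyl pi bond should be strong and polarized. It reasoned that the bromine would offer only weak activation. The forecaster inferred a barrier to match. The forecaster pictured both bonds as partly formed with neither close to its final length, and it concluded that the transition state would be central.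

Now we turn to the calculation, beginning with the two molecules apart. Partner A has the HOMO of partner A at -6.8 eV at B3LYP-D3(BJ)/def2-SVP and the LUMO of partner A at -1.3 eV at B3LYP-D3(BJ)/def2-SVP. Partner B has the HOMO of partner B at -7.1 eV at B3LYP-D3(BJ)/def2-SVP and the LUMO of partner B at -1.5 eV at B3LYP-D3(BJ)/def2-SVP. The gap from the HOMO of partner A to the LUMO of partner B at B3LYP-D3(BJ)/def2-SVP, 5.3 eV, is smaller than the gap from the HOMO of partner B to the LUMO of partner A at B3LYP-D3(BJ)/def2-SVP, 5.8 eV.

Next we draw the two forming bonds, with the ring as our yardstick. The finished ring has C6-C5 measuring 1.54 Å at the product end of the path and C3-O7 measuring 1.41 Å. The saddle point shows C6-C5 measuring 2.08 Å at the transition state. The forecast of 2.05 Å for C6-C5 came out 0.03 Å too short, which counts as a hit. On the oxygen side we find C3-O7 measuring 2.01 Å. The forecast of 2.35 Å for C3-O7 came out 0.34 Å too long.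

Lengths are one ruler, and we have two others to hand. Bond orders are Wiberg bond orders in the IAO basis and charges are IAO charges, at B3LYP-D3(BJ)/def2-SVP. The two forming bonds show C6-C5 with a bond order of 0.45 at the transition state and C3-O7 with a bond order of 0.36. Along the four-carbon chain we read C9-C4 with a bond order of 1.39, C6-C9 with a bond order of 1.42 and C4-C3 with a bond order of 1.47. The carbonyl unit shows C5-O7 with a bond order of 1.45. Atom by atom, the chain end offers a charge of -0.25 e on C3 at the reactant end of the path and a charge of -0.12 e on C3 at the transition state. The carbonyl carbon offers a charge of 0.28 e on C5 at the reactant end of the path and a charge of 0.18 e on C5 at the transition state.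

What does the whole change look like at the saddle point? C6-C5 has covered 45% of the way to its product bond order. C3-O7 has covered 36% of the way to its product bond order. On average the two forming bonds stand at 41% of their change in bond order. Along the path the bonds change in one stage. The blind forecast that the transition state would be central holds: the saddle point is central.

That leaves the height of the climb, and we write our convention on the board. Unless something else is named, an energy here is an electronic energy at ωB97M-V/def2-TZVP on geometries from B3LYP-D3(BJ)/def2-SVP in the gas phase and a barrier is counted from the separated molecules. For the whole step, the calculation gives a reaction energy of -30.2 kcal/mol at ωB97M-V/def2-TZVP//B3LYP-D3(BJ)/def2-SVP in the gas phase, in electronic energy, between the separate, relaxed molecules of the two sides. Then we take the saddle point across several methods. One set of structures, the saddle point and the minima on both sides as optimised at B3LYP-D3(BJ)/def2-SVP, gives a barrier in electronic energy above the separated molecules in the gas phase of 16.9 kcal/mol at B3LYP-D3(BJ)/def2-SVP, 20.9 kcal/mol at B3LYP-D3(BJ)/def2-TZVP, 19.8 kcal/mol at M06-2X/6-31G(d), 18.1 kcal/mol at PBE0-D3(BJ)/def2-TZVP and 23.2 kcal/mol at ωB97M-V/def2-TZVP. The blind forecast of 28.0 kcal/mol for the barrier in electronic energy above the separated molecules at ωB97M-V/def2-TZVP//B3LYP-D3(BJ)/def2-SVP in the gas phase came out 4.8 kcal/mol too high.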